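In `CC(=O)[c:6]1nc[cH:7][n:5][n:2]1.c1ccc(C[C:9]#[CH:8])nc1>>CC(=O)[c:6]1nc[cH:7][cH:8][c:9]1Cc1ccccn1.[N:5]#[N:2]`, which bonds have to be made and broken, and what does the drawing place at each reacting atom? C6-C9 and C7-C8 are the two bonds to make; C6-N2 and N5-C7 are the two to break. As drawn, from left to right, this step is a Diels-Alder reaction of a triazine or pyridazine with an alkyne in which dinitrogen leaves in the same kinetic step. From the saddle point the path followed at this level leads down to the aromatic ring and dinitrogen; at the bicyclic adduct's geometry, far below the saddle point, it crosses a nearly flat shelf, falling only a little, without stopping at a minimum: on this path cycloaddition and loss of dinitrogen are one step.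

The triazine `CC(=O)[c:6]1nc[cH:7][n:5][n:2]1` is a six-membered ring with three nitrogen atoms. N2 and N5 are neighbours in it. The third nitrogen stands between C6 and an unlabelled ring carbon, and that carbon bears hydrogen and is bonded to C7. C6 is bonded to N2 and carries an acetyl group, while C7 is bonded to N5 and carries hydrogen; these two carbons are opposite corners of the ring as drawn. The alkyne `[CH:8]#[C:9]Cc1ccccn1` has a terminal triple bond between C8 and C9. C8 bears hydrogen. C9 bears a methylene group, which links it to a pyridine ring at the carbon next to that ring's nitrogen.

The new ring in `CC(=O)[c:6]1nc[cH:7][cH:8][c:9]1Cc1ccccn1` is a second pyridine ring, closed by C6-C9 and C7-C8. In it C6 bears the acetyl group, C9 bears the methylene bridge to the first pyridine ring, and C7 and C8 each bear hydrogen. N2 and N5 leave as `N#N`.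

Counted from the separated molecules: electronic energies, gas phase, geometries from B3LYP-D3(BJ)/def2-SVP throughout. -11.8 kcal/mol: by so much this step's barrier moves from B3LYP/def2-SVP, 29.1 kcal/mol, to B3LYP-D3(BJ)/def2-SVP, 17.3 kcal/mol. Its class, 296 steps computed alike, has a median of -10.0 kcal/mol for that change, with eight of ten from -11.9 kcal/mol to -8.5 kcal/mol: this step lies inside that span. Take the barrier at B3LYP/def2-SVP of a next step computed alike and add the median of its class; the barrier at B3LYP-D3(BJ)/def2-SVP should lie within 1.9 kcal/mol of that: for eight of ten or more of the counted steps the allowance was enough. Left as they are, this step's two barriers are 11.8 kcal/mol apart; the sum with the median is 19.1 kcal/mol, 1.8 kcal/mol the distance left: within the allowance. This step belongs to the 296 steps counted.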